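The forecaster could see the structures, the bonds that change, the level and the medium; it could see no number of the calculation. The step is drawn as `N#Cc1ccc([C@@H:1]2[CH:2]=[CH:5][CH2:9][O:4][S@:7]2=O)cc1>>N#Cc1ccc(/[CH:1]=[CH:2]\[CH:5]=[CH2:9])cc1.O=[S:7]=[O:4]`.

The step drawn here, read from left to right, is a retro-hetero-Diels-Alder loss of sulfur dioxide from a sultine to a diene.

What does the drawing itself settle? The reactant is a six-membered ring of C1, C2, C5, C9, O4 and S7, and S7 carries one further oxygen outside the ring. C1 bears the para-cyanophenyl ring and is joined to S7. C9 is a methylene end joined to O4. C2 and C5 share the double bond of the ring. Two bonds break, C1-S7 and C9-O4. C1-C2 and C5-C9 each rise to a double bond, C2-C5 drops to a single bond, and O4-S7 rises to a double bond, so the diene and sulfur dioxide leave as two separate molecules.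

How far should the two breaking bonds stretch at the saddle point? The forecaster reasoned that C1-S7 was benzylic and that the aryl ring would take up the partial positive or radical character developing on C1. The forecaster judged this bond to be the weaker of the two in the reactant. The forecaster mistook C9-O4, which is in fact allylic, for an unactivated primary alkyl-oxygen bond, and thought that it would stretch less.

How high should the climb be? The forecaster reasoned that the sulfur-oxygen bond in the ring was weak and that the oxygen was a good leaving atom. The forecaster expected the benzylic position of C1 to lower the barrier further.

Where should the transition state stand between the two ends? The forecaster expected it to stand midway in the reorganisation of the bonds.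

Now the calculation. What follows is electronic energy with zero-point energy at ωB97M-V/def2-TZVP on geometries from B3LYP-D3(BJ)/def2-SVP in the gas phase wherever nothing else is named, with each barrier counted from the reactant at its lowest located minimum.

What kind of path joins the two sides? The path has a single stage. The transition state holds a ring of six reacting atoms and is endo.

What separates the two sides in energy? For that balance the calculation arrives at a reaction energy in electronic energy with zero-point energy between the separate, relaxed molecules of the two sides at ωB97M-V/def2-TZVP//B3LYP-D3(BJ)/def2-SVP in the gas phase that comes to 4.8 kcal/mol.

How high is the saddle point? With the saddle point and the minima on both sides kept as optimised at B3LYP-D3(BJ)/def2-SVP, the barrier in electronic energy with zero-point energy above the reactant at its lowest located minimum in the gas phase comes to 20.8 kcal/mol at B3LYP-D3(BJ)/def2-SVP, 26.8 kcal/mol at M06-2X/def2-TZVP, 22.9 kcal/mol at PBE0-D3(BJ)/def2-TZVP, 25.8 kcal/mol at ωB97X-D/def2-TZVP and 27.0 kcal/mol at ωB97M-V/def2-TZVP. The blind forecast of 28.0 kcal/mol for the barrier in electronic energy with zero-point energy above the reactant at its lowest located minimum at ωB97M-V/def2-TZVP//B3LYP-D3(BJ)/def2-SVP in the gas phase was 1.0 kcal/mol too high, which counts as a hit.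

What does a change of medium do to this barrier? Going from the gas phase to the SMD (solvation model based on density) continuum model of acetonitrile at B3LYP-D3(BJ)/def2-SVP, in electronic energy, moves the barrier, counted from the reactant at its lowest located minimum, by 0.2 kcal/mol, which counts as about the same.

Back to the geometry, and to the carbon-sulfur bond. The optimised structures have C1-S7 at 1.90 Å at the reactant end of the path and C1-S7 at 2.41 Å at the transition state. The forecast of 2.50 Å for C1-S7 was 0.09 Å too long, which counts as a hit.

The carbon-oxygen bond is the next question. The optimised structures show C9-O4 at 1.43 Å at the reactant end of the path and C9-O4 at 1.91 Å at the transition state. The forecast of 2.05 Å for C9-O4 was 0.14 Å too long, which counts as a hit.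

How far has the bonding changed at the saddle point? The charges are IAO charges and the bond orders are of Wiberg's kind, in the IAO basis, at B3LYP-D3(BJ)/def2-SVP. The ring bonds that break show a C1-S7 bond order of 0.32 at the transition state and a C9-O4 bond order of 0.44. The carbon chain of the diene has a C1-C2 bond order of 1.34, a C5-C9 bond order of 1.37 and a C2-C5 bond order of 1.48. The departing sulfur dioxide unit has an O4-S7 bond order of 1.10.

What happens on the oxygen of the ring? The calculation places a charge of -0.56 e on O4 at the reactant end of the path and a charge of -0.66 e on O4 at the transition state there.

What remains is the position of the saddle point along the path. C1-S7 has covered 61% of the way to its product bond order, and C9-O4 has covered 54% of the way to its product bond order. On average the two breaking bonds stand at 57% of their change in bond order. The calculation also assigns a synchronicity of 0.94 at the transition state. The blind forecast that the transition state would be central holds: the saddle point is central.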